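Which of the two bonds that break in this step changes first along the path? The step as drawn is `C[C:2](=O)[O:8][N-:3][C:5](=[O:9])[C:6]1(c2cccc(F)c2)CC1>>C[C:2](=O)[O-:8].Fc1cccc([C:6]2([N:3]=[C:5]=[O:9])CC2)c1`. As drawn, from left to right, this step is a Lossen rearrangement of an O-acyl hydroxamate anion to an isocyanate and a carboxylate ion.

The answer starts from the connectivity of the reactant. N3 carries the formal negative charge and is bonded to O8 and to C5. O8 bears the acetyl group through C2. C5 is the carbonyl carbon that holds O9, and it is bonded to C6. The reactant also holds a three-membered ring of carbon atoms and a fluorophenyl group. C6 is a member of that ring and bears the aryl group as well.

Comparing the two sides of the drawing, C6-N3 forms, C6-C5 breaks and N3-O8 breaks. C5-N3 rises to a double bond, and O8 ends up in the carboxylate ion. Three questions are open. Do these changes belong to a single passage over one saddle point, or does O8 depart in a step of its own? How far has each bond come at the saddle point? How much negative charge has reached the departing oxygen by then?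

The saddle point of the step has a single imaginary frequency of 486i cm-1, and the path runs in one stage. Its optimised structure has 2.01 Å for C6-N3 and 1.69 Å for C6-C5 and 2.15 Å for N3-O8 at the transition state. For comparison, the path begins with N3-O8 at 1.46 Å at the reactant end of the path and C6-C5 at 1.53 Å.

The charges are IAO charges and the bond orders are of Wiberg's kind, in the IAO basis, at B3LYP-D3(BJ)/ma-def2-SVP (with p functions on hydrogen). On that scale, the bond order of N3-O8 at the transition state, 0.25, is smaller than that of C6-C5, 0.58. Bond by bond, N3-O8 has covered 72% of the way to its product bond order at the transition state, while C6-C5 has covered 37% of the way to its product bond order, and C6-N3 has covered 30% of the way to its product bond order. The three forming and breaking bonds have made 47% of their change in bond order on average, and this is a central transition state. As for the sequence, along the path N3-O8 changes before C6-C5, and along the path N3-O8 changes before C6-N3.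

The charges follow the departing oxygen. The path starts with O8 with a charge of -0.28 e at the reactant end of the path and reaches O8 with a charge of -0.59 e at the transition state. For the atom that oxygen leaves, the path starts with N3 with a charge of -0.39 e at the reactant end of the path and reaches N3 with a charge of -0.30 e at the transition state.

How high is the climb to this saddle point, and where does the step end? The level is ωB97M-V/def2-TZVP//B3LYP-D3(BJ)/ma-def2-SVP (with p functions on hydrogen) in a conductor-like polarizable continuum model of water, the energies are given in electronic energy and a barrier is counted from the minimum at the reactant end of the path, unless something else is named; the geometries were optimised in that medium too. The calculation gives a barrier that comes to 29.5 kcal/mol in electronic energy above the minimum at the reactant end of the path at ωB97M-V/def2-TZVP//B3LYP-D3(BJ)/ma-def2-SVP (with p functions on hydrogen) in a conductor-like polarizable continuum model of water. The step closes with a -28.6 kcal/mol reaction energy in electronic energy between the minima at the two ends of the path at ωB97M-V/def2-TZVP//B3LYP-D3(BJ)/ma-def2-SVP (with p functions on hydrogen) in a conductor-like polarizable continuum model of water.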